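Two bonds have to be made in `C1CC1[N+:3](=[CH2:8])[O-:5].Clc1cccc([C:6]#[N:2])c1>>Clc1cccc([C:6]2=[N:2][CH2:8][N:3](C3CC3)[O:5]2)c1`: C8-N2 and O5-C6. The step drawn here, read from left to right, is a 1,3-dipolar cycloaddition of a nitrone to a nitrile.

In the nitrone, C8 is a methylene end carrying two hydrogens and joined by a double bond to N3. N3 bears a formal positive charge and a cyclopropyl ring, and a single bond joins it to O5, which bears a formal negative charge. The other partner is a benzene ring with chlorine and a cyano group in a meta relation. In that cyano group, C6 is attached to the benzene ring and joined by a triple bond to N2, which carries no other group.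

C8, the carbon end of the nitrone, bonds to N2, the nitrogen of the cyano group. O5, the oxygen end of the nitrone, bonds to C6, the carbon of the cyano group. No bond is drawn as lost. C8-N3 drops to a single bond, N2-C6 drops to a double bond, and N3-O5 is drawn single on both sides of the arrow. At the saddle point the reacting atoms form a ring of five atoms.

The product holds a new five-membered ring. In it C6 carries the chlorophenyl group and a double bond to N2, C8 is a methylene between N2 and N3, and O5 links N3 to C6. N3 keeps its cyclopropyl ring, and the product is drawn with no formal charges.

Barriers from the separated molecules, in electronic energy, in the gas phase, on geometries optimised at B3LYP-D3(BJ)/def2-SVP. This step's barrier reads 9.2 kcal/mol at B3LYP-D3(BJ)/def2-SVP and 13.8 kcal/mol at B3LYP-D3(BJ)/def2-TZVP, a move by +4.6 kcal/mol. The class's own record, 49 steps computed alike: a median move of +4.9 kcal/mol, eight of ten from +4.1 kcal/mol to +5.5 kcal/mol: this step lies inside that span. For a next step of this class computed alike: add the class's median to the barrier at B3LYP-D3(BJ)/def2-SVP and allow for 0.8 kcal/mol: in eight of ten or more of these steps the sum lay that near the barrier at B3LYP-D3(BJ)/def2-TZVP. For this step the sum is 14.1 kcal/mol and the barrier at B3LYP-D3(BJ)/def2-TZVP 13.8 kcal/mol: 0.3 kcal/mol apart, within the allowance; without the median added the miss is 4.6 kcal/mol; this step is itself among the 49 steps counted.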